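The question is how high the barrier of the step below is, and from which point and at which level that number is counted.

The reaction as drawn is `COC(=O)C[C:9](=[CH:1]/[CH:3]=[CH2:7])/[CH:11]=[CH:4]\[CH3:6]>>COC(=O)C[C:9](/[CH:1]=[CH:3]\[CH3:7])=[CH:11]/[CH:4]=[CH2:6]`. H6 is bonded to C6, the carbon of a methyl group at one end of an open chain of seven carbons, C6, C4, C11, C9, C1, C3 and C7. The other end of that chain is C7, a methylene end that carries no H6 on the left side. The middle carbon, C9, bears the only substituent: a methylene group attached to the ester group. The left side has three carbon-carbon double bonds, at C4-C11, C9-C1 and C3-C7, and the right side has them at C6-C4, C11-C9 and C1-C3.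

The H6-C7 bond forms and the H6-C6 bond breaks. C6-C4, C11-C9 and C1-C3 each rise to a double bond. C4-C11, C9-C1 and C3-C7 each drop to a single bond.

As drawn, from left to right, this step is a [1,7]-sigmatropic hydrogen shift.

The molecules on the two sides of this step are the same, though atoms have changed places: the step is degenerate.

How high is the saddle point of this step? From which starting point is that height counted? How far does the number move when the same geometries go to other levels?

The setting, unless another is named: electronic energy, ωB97M-V/def2-TZVP//B3LYP-D3(BJ)/def2-SVP, the gas phase, with a barrier measured from the reactant at its lowest located minimum. In this setting the step has a barrier that comes to 28.4 kcal/mol in electronic energy above the reactant at its lowest located minimum at ωB97M-V/def2-TZVP//B3LYP-D3(BJ)/def2-SVP in the gas phase.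

The count can also begin at another point, the minimum that the path itself reaches on the reactant side. Taken from there, the same saddle point gives a barrier that comes to 24.0 kcal/mol in electronic energy above the minimum at the reactant end of the path at ωB97M-V/def2-TZVP//B3LYP-D3(BJ)/def2-SVP in the gas phase.

Next comes the level of theory. One set of structures, the saddle point and the minima on both sides as optimised at B3LYP-D3(BJ)/def2-SVP, gives a barrier in electronic energy above the reactant at its lowest located minimum in the gas phase of 21.0 kcal/mol at B3LYP-D3(BJ)/def2-SVP, 23.8 kcal/mol at B3LYP/6-31G(d), 26.8 kcal/mol at M06-2X/def2-TZVP and 28.4 kcal/mol at ωB97M-V/def2-TZVP. With B3LYP-D3(BJ)/def2-SVP as the reference, B3LYP/6-31G(d)//B3LYP-D3(BJ)/def2-SVP gives a barrier, counted from the reactant at its lowest located minimum, that is 2.8 kcal/mol higher, in electronic energy in the gas phase. With B3LYP-D3(BJ)/def2-SVP as the reference, M06-2X/def2-TZVP//B3LYP-D3(BJ)/def2-SVP gives a barrier, counted from the reactant at its lowest located minimum, that is 5.8 kcal/mol higher, in electronic energy in the gas phase.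

Where does the step lead? The step has a reaction energy that comes to -0.5 kcal/mol in electronic energy between the minima at the two ends of the path at ωB97M-V/def2-TZVP//B3LYP-D3(BJ)/def2-SVP in the gas phase. The path also shows a reaction energy that comes to -0.1 kcal/mol in electronic energy between the minima at the two ends of the path at B3LYP-D3(BJ)/def2-SVP in the gas phase.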